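`C[Si](C)(C)O[C:3]1=[CH:7][CH2:6][O:9][S@@:2](=O)[CH2:1]1>>C[Si](C)(C)O[C:3]([CH:7]=[CH2:6])=[CH2:1].O=[S:2]=[O:9]`

`O=[S@@:2]1[CH2:1][CH:3]=[CH:7][CH2:6][O:9]1>>O=[S:2]=[O:9].[CH2:1]=[CH:3][CH:7]=[CH2:6]`

Each of the two reactions drawn here, read from left to right, is a retro-hetero-Diels-Alder loss of sulfur dioxide from a sultine to a diene.

Both reactions start from the same six-membered ring, which runs C1, C3, C7, C6, O9, S2 and back to C1. In each, C3 and C7 share the ring's carbon-carbon double bond, C1 and C6 are methylene carbons, and S2 holds a second oxygen outside the ring, doubly bonded. The bond changes are shared too. Two bonds break, C1-S2 and C6-O9, and no new bond forms between atoms that were apart, so the ring comes apart into two molecules. Then C1-C3 rises to a double bond, C7-C6 rises to a double bond, C3-C7 drops to a single bond, and O9-S2 rises to a double bond.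

The one change sits on C3. The trimethylsiloxy member has a trimethylsiloxy group there, joined through its oxygen; the hydrogen member has a plain hydrogen. C3 breaks no bond of its own in the drawing, though its two ring bonds change order, and it stands next to C1, the carbon that parts from sulfur. The products are sulfur dioxide, made of S2, O9 and the outer oxygen, and a four-carbon diene with the chain C1, C3, C7, C6. For the trimethylsiloxy member that diene carries the group on C3; for the hydrogen member it is butadiene itself.

The level and the medium stay the same throughout: B3LYP-D3(BJ)/def2-SVP, in the gas phase; no structure is optimised anew for the other kind of energy: geometries and harmonic frequencies are those of B3LYP-D3(BJ)/def2-SVP; which barrier is the lower is said only for gaps over 1.0 kcal/mol; the two barriers have the same kind of zero: the reactant at its lowest located minimum; for the free energies every molecule counts as an ideal gas at 1 atm and 298.15 K.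

In electronic energy, the trimethylsiloxy member has a barrier of 18.6 kcal/mol and the hydrogen member one of 21.2 kcal/mol: the trimethylsiloxy member has the lower barrier, by 2.6 kcal/mol.

For the trimethylsiloxy member the barrier in free energy is 17.1 kcal/mol, for the hydrogen member it is 19.2 kcal/mol, a gap of 2.1 kcal/mol with the trimethylsiloxy member as the lower.

The barriers move by -1.5 kcal/mol for the trimethylsiloxy member and by -2.0 kcal/mol for the hydrogen member between electronic energy and free energy; the gap, the hydrogen member's barrier less the trimethylsiloxy member's, goes from +2.6 kcal/mol to +2.1 kcal/mol: a move of 0.5 kcal/mol.

With 289 pairs of 249 reactions of this class counted, the median size of a barrier's move is 1.9 kcal/mol, that of a gap's move 0.3 kcal/mol; 0.6 kcal/mol or less is the move of eight gaps in ten; 148 of the pairs have a gap that is called in electronic energy: in free energy the order is kept in 138 of these, turned round in none and too close to call in 10; the count takes in this pair too.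

Where a further pair of the class comes in, the gap in electronic energy stands for the gap in free energy, give or take 0.6 kcal/mol in eight cases of ten; a single barrier is another matter: its median move, 1.9 kcal/mol, is at least twice the gap's, 0.3 kcal/mol; none of these numbers says how accurate the harmonic treatment is.

For this pair the gap's move is 0.5 kcal/mol: within the 0.6 kcal/mol that covers eight cases of ten; the pair's order holds: the trimethylsiloxy member has the lower barrier in electronic energy and in free energy.

How often such an estimate holds was counted on some computed cases of the class; for further cases it may hold less often.

Each member's transition state is the exo one; the endo paths are not compared here.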